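Let us put two reactions on the board, the first `[CH2:5]=[CH2:11].[H]/N=C(\N)[C:12](=O)[CH2:3]C>>[H]/N=C(\N)[C:12](=O)[CH2:11][CH2:5][CH2:3]C` and the second `CC(=O)[N:1]=[C:9]=O.[H]/N=[CH:2]\N>>[H]/N=[C:2](\N)[C:9](=O)[NH:1]C(C)=O`. When ethylene pushes into a carbon-carbon bond of an amidine-bearing ketone, and formamidine adds a carbon-hydrogen bond across acetyl isocyanate, which of the two has the higher free-energy barrier, and how far apart do the two barriers lie, set beside their electronic barriers?

We start with the first reaction. Ethylene, `[CH2:5]=[CH2:11]`, is a plain molecule: two methylene carbons, C5 and C11, joined by a double bond. The ketone `[H]/N=C(\N)[C:12](=O)[CH2:3]C` takes a moment to read. Its carbonyl carbon, C12, has three neighbours: the oxygen, an amidine carbon that carries an imine nitrogen and an amino group, and C3, the methylene carbon of an ethyl group. Hydrogens sit on the carbons of ethylene, along the ethyl group and on the amidine nitrogens, and each of them stays on its atom from start to end of the drawing.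

Now we read across the arrow. C3-C12 breaks. C11-C12 forms, and C5-C3 forms as well, while C11-C5 drops to a single bond. Ethylene has gone in between the carbonyl carbon and the ethyl group, and the reacting atoms C3, C5, C11 and C12 form a ring of four atoms at the transition state. What stands at the end and was absent at the start is an unbranched butyl chain on the carbonyl carbon, in `[H]/N=C(\N)C(=O)CCCC`; the double bond of ethylene is gone. The amidine group and the carbonyl oxygen carry no label and come through the drawing unchanged.

Over to the second reaction. Acetyl isocyanate, `CC(=O)[N:1]=[C:9]=O`, carries an acetyl group on N1, and N1 is double-bonded to C9, which holds a double bond to oxygen as well. Formamidine, `[H]/N=[CH:2]\N`, is the plain amidine: its carbon C2 bears an imine nitrogen, an amino group and the hydrogen H2. Here the hydrogens sit on the methyl of the acetyl group, on the formamidine nitrogens and on C2. Across the arrow, C2-H2 breaks. C9-C2 forms, N1-H2 forms, and N1-C9 drops to a single bond. H2 has travelled from C2 to N1, and the isocyanate carbon has taken its place on C2. The reacting atoms C2, C9, N1 and H2 form a ring of four atoms at the transition state. At the end, in `[H]/N=[C:2](\N)[C:9](=O)[NH:1]C(C)=O`, N1 stands between two carbonyl groups and carries the former H2. That nitrogen now belongs to an imide, and the amidine carbon carries a carbonyl carbon where it carried a hydrogen.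

Now the two side by side. In each drawing a double bond opens and a single bond is cut, and the two ends of the cut bond go to the two ends of the double bond. In each, two bonds form, one breaks and one drops from double to single. Each product has an amidine carbon joined to a carbonyl carbon. The differences are plain too. The reacting atoms of the first reaction are all carbons; those of the second are carbons, a nitrogen and a hydrogen. The amidine carries none of the changing bonds in the first reaction, while in the second its carbon is one of the reacting atoms. The first reaction moves an ethyl group; the second moves a hydrogen. Looking down both lines, we note that in the second reaction a hydrogen is among the atoms whose bonds form or break, in the first reaction none is; both start from two molecules and end as one; the two are paired because their electronic barriers lie within 5.0 kcal/mol, their heavy atoms within three, they share no molecule and are not of one class.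

All barriers here stand at ωB97M-V/def2-TZVP on geometries from B3LYP-D3(BJ)/def2-SVP in the gas phase; each barrier is counted from the separated molecules. Zero-point and thermal terms come from a frequency calculation at B3LYP-D3(BJ)/def2-SVP, at 298.15 K. The first reaction's barrier in kcal/mol: electronic energy 68.4; with zero-point energy 69.9; enthalpy 68.5; free energy (harmonic, 1 atm) 82.5; free energy (low modes after Grimme, 1 M) 80.1. The barrier of the second reaction, kind by kind, in kcal/mol: 68.8 (electronic energy), 66.2 (with zero-point energy), 65.8 (enthalpy), 77.7 (free energy, harmonic, 1 atm), 76.5 (free energy, low modes after Grimme, 1 M). From 1 atm to 1 M both free-energy barriers fall by 1.9 kcal/mol at 298.15 K (RT ln 24.46): in each reaction two molecules become one saddle point. Apart from the standard state, the last step moves the first reaction's barrier by about -0.6 and the second's by about +0.6 kcal/mol: the low modes' treatment after Grimme.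

The two barriers, within 1.0 kcal/mol of each other in electronic energy, lie 3.6 kcal/mol apart in free energy (low modes after Grimme, 1 M), the first reaction's the higher. Step by step, the first reaction's barrier less the second's changes by +4.1 with zero-point energy, by -1.0 on the way to enthalpy, by +2.1 on the way to free energy and by -1.2 kcal/mol in the last step: together +4.0 kcal/mol, from -0.4 kcal/mol in electronic energy to +3.6 kcal/mol in free energy (low modes after Grimme, 1 M); a plus raises the first reaction's barrier against the second's. No other step moves the gap as far as zero-point energy does; in 57 of every 100 pairs of this kind (a hydrogen at the changing bonds in one reaction alone; both from two molecules to one) chosen as this one is, computed alike, in which one step leads at all, the same step leads; the parts of zero-point energy and of the last step have opposite signs. Zero-point energy shifts the second reaction's barrier by -2.6 and the first reaction's by +1.5 kcal/mol; the lower of the two steps is the second reaction's.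

C2-H2, the bond that breaks in the second reaction, ties H2 to the carbon of formamidine, the atom that ends up joined to C9. Before anything changes the first reaction has twelve bonds to hydrogen as drawn, the second seven. The first reaction has twelve modes above 2,500 cm-1 in the two separate molecules and twelve at the saddle point; the second has seven and six; in both the first count equals the number of bonds to hydrogen atoms; in the second reaction one bond to hydrogen breaks, C2-H2, and one such mode is missing at the saddle point; in the first reaction none breaks and none is missing. The modes above 2,500 cm-1 move the first reaction's barrier by +0.1 and the second's by -4.5 kcal/mol: the second reaction's part is the lower; all other modes together move the first's by +1.4 and the second's by +1.9 kcal/mol. In this pair, as in 67 of 100 of its kind, the lower zero-point step is that of the reaction with a hydrogen among the atoms whose bonds form or break; here every pair of the kind is counted, whichever step leads, and only the two zero-point steps are compared. The modes above 2,500 cm-1 are the stretches of the bonds to hydrogen; in the second reaction the hydrogen whose bond breaks has no such stretch at the saddle point, and that stretch's zero-point energy comes off the barrier; of the gap of 4.6 kcal/mol that the modes above 2,500 cm-1 put between the two zero-point steps, all other modes together close 0.5 kcal/mol again.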